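Which groups sit around the reacting atoms of `CS[C:8]1=[CH:1][C@@H:9]2[C:3](c3ccccc3)=[CH:5][C@H:4]1[C:7](=O)[O:6]2>>O=[C:7]=[O:6].CS[c:8]1[cH:4][cH:5][c:3](-c2ccccc2)[cH:9][cH:1]1`? C4 carries a hydrogen and is bonded to the carbonyl carbon C7, to C5 and to C8, and C8 bears the methylthio group. C9 carries a hydrogen and the ring oxygen O6, and its carbon neighbours are C1 and C3. C3 bears the phenyl group. C7 and O6 are bonded to each other and form the bridge from C4 to C9.

What must change? C4-C7 and C9-O6 break. C7 and O6 leave with the carbonyl oxygen as carbon dioxide, and the remaining carbons end as a benzene ring with the methylthio group and the phenyl group on opposite corners. As drawn, from left to right, this step is a retro-Diels-Alder loss of carbon dioxide from the bicyclic adduct of a 2-pyrone and an alkyne.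

How high should the climb be? The forecaster reasoned that the sulfur lone pair would donate into the developing diene-like system. It expected the phenyl group to extend conjugation in the same way. Both were thought to lower the barrier a little. The forecaster argued that a weak carbon-oxygen bond and a very stable departing molecule should keep the barrier in check.

How far should the energy go down? The forecaster expected a strongly downhill step. It reasoned that release of the bicyclic framework, the strong carbonyl bonds of carbon dioxide and above all the new benzene ring would all contribute.

How high is the saddle point, then? The level is ωB97M-V/def2-TZVP//B3LYP-D3(BJ)/def2-SVP in the gas phase and the energies are given in electronic energy, unless something else is named; a barrier is counted from the reactant at its lowest located minimum. On that footing the step has a barrier in electronic energy above the reactant at its lowest located minimum at ωB97M-V/def2-TZVP//B3LYP-D3(BJ)/def2-SVP in the gas phase that comes to 17.9 kcal/mol. The blind forecast of 23.0 kcal/mol for the barrier in electronic energy above the reactant at its lowest located minimum at ωB97M-V/def2-TZVP//B3LYP-D3(BJ)/def2-SVP in the gas phase was 5.1 kcal/mol too high.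

From where else can the count begin? A second starting point yields a barrier in electronic energy above the minimum at the reactant end of the path at ωB97M-V/def2-TZVP//B3LYP-D3(BJ)/def2-SVP in the gas phase that comes to 17.3 kcal/mol.

What do other levels give on the same geometries? With the saddle point and the minima on both sides kept as optimised at B3LYP-D3(BJ)/def2-SVP, the barrier in electronic energy above the reactant at its lowest located minimum in the gas phase comes to 12.9 kcal/mol at B3LYP-D3(BJ)/def2-SVP, 11.4 kcal/mol at B3LYP-D3(BJ)/def2-TZVP, 18.4 kcal/mol at M06-2X/def2-TZVP and 17.9 kcal/mol at ωB97M-V/def2-TZVP. Two moves away from the geometry's own level come next. Going from B3LYP-D3(BJ)/def2-SVP to B3LYP-D3(BJ)/def2-TZVP//B3LYP-D3(BJ)/def2-SVP, in electronic energy in the gas phase, lowers the barrier, counted from the reactant at its lowest located minimum, by 1.5 kcal/mol. Going from B3LYP-D3(BJ)/def2-SVP to M06-2X/def2-TZVP//B3LYP-D3(BJ)/def2-SVP, in electronic energy in the gas phase, raises the barrier, counted from the reactant at its lowest located minimum, by 5.5 kcal/mol.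

What does a surrounding continuum do? One solvent comes in two models: going from the gas phase to a conductor-like polarizable continuum model of acetonitrile at B3LYP-D3(BJ)/def2-SVP, in electronic energy, lowers the barrier, counted from the reactant at its lowest located minimum, by 1.5 kcal/mol, and going from the gas phase to the SMD (solvation model based on density) continuum model of acetonitrile at B3LYP-D3(BJ)/def2-SVP, in electronic energy, lowers the barrier, counted from the reactant at its lowest located minimum, by 1.1 kcal/mol. The other solvent comes in the same two kinds of model: going from the gas phase to a conductor-like polarizable continuum model of toluene at B3LYP-D3(BJ)/def2-SVP, in electronic energy, moves the barrier, counted from the reactant at its lowest located minimum, by 0.8 kcal/mol, which counts as about the same, and going from the gas phase to the SMD (solvation model based on density) continuum model of toluene at B3LYP-D3(BJ)/def2-SVP, in electronic energy, moves the barrier, counted from the reactant at its lowest located minimum, by 0.4 kcal/mol, which counts as about the same.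

Where does the step lead? The path ends with a reaction energy in electronic energy between the minima at the two ends of the path at ωB97M-V/def2-TZVP//B3LYP-D3(BJ)/def2-SVP in the gas phase that comes to -47.0 kcal/mol. The geometry's own level yields a reaction energy in electronic energy between the minima at the two ends of the path at B3LYP-D3(BJ)/def2-SVP in the gas phase that comes to -52.1 kcal/mol. The step shows a reaction energy in electronic energy between the separate, relaxed molecules of the two sides at ωB97M-V/def2-TZVP//B3LYP-D3(BJ)/def2-SVP in the gas phase that comes to -42.3 kcal/mol. The blind forecast of -54.0 kcal/mol for the reaction energy in electronic energy between the separate, relaxed molecules of the two sides at ωB97M-V/def2-TZVP//B3LYP-D3(BJ)/def2-SVP in the gas phase was 11.7 kcal/mol too low.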